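`FC(F)(F)[C:3]#[N+:7][O-:8].COC[C:4](C(F)F)=[O:6]>>COC[C@@:4]1(C(F)F)[O:8][N:7]=[C:3](C(F)(F)F)[O:6]1`

`[CH:3]#[N+:7][O-:8].COC[C:4](C(F)F)=[O:6]>>COC[C@@:4]1(C(F)F)[O:8][N:7]=[CH:3][O:6]1`

Each of the two reactions drawn here, read from left to right, is a 1,3-dipolar cycloaddition of a nitrile oxide to a carbonyl group.

One swap separates the two structures: C3 carries a trifluoromethyl group in the trifluoromethyl member and a hydrogen in the hydrogen member. Everything else on the left of the arrow is identical. C3 is the carbon of the nitrile oxide, joined by a triple bond to N7, which holds the formal plus charge and is bonded to O8, the oxygen with the formal minus charge. The partner in both members is one ketone: carbonyl carbon C4, double-bonded to O6, with a difluoromethyl group on one side and a methoxymethyl group on the other.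

Bonds, the same for both members: C3-O6 forms and O8-C4 forms. Nothing breaks as drawn. O6-C4 drops to a single bond, and C3-N7 is drawn as a double bond on the product side. The changed group stands directly on C3, one end of the new C3-O6 bond; it is attached to neither end of O8-C4.

Each product is a neutral ring of five atoms, a dioxazole, running C3, O6, C4, O8, N7 and back to C3. The formal charges are gone. C3 keeps its trifluoromethyl group or its hydrogen. C4 keeps the difluoromethyl and methoxymethyl groups and is now a stereocentre bonded to both ring oxygens.

Gaps of 1.0 kcal/mol or less are left uncalled; for either member a barrier is the height above the separated molecules; no structure is optimised anew for either level: the geometries are those of B3LYP-D3(BJ)/def2-SVP; the numbers compared are electronic energies in the gas phase.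

At M06-2X/def2-TZVP the calculation gives 15.0 kcal/mol for the trifluoromethyl member and 15.3 kcal/mol for the hydrogen member; at 0.3 kcal/mol apart the two are too close to call.

At ωB97M-V/def2-TZVP one finds a barrier of 11.7 kcal/mol for the trifluoromethyl member and of 12.8 kcal/mol for the hydrogen member; the gap is 1.1 kcal/mol, and the lower barrier is the trifluoromethyl member's.

The barriers move by -3.3 kcal/mol for the trifluoromethyl member and by -2.5 kcal/mol for the hydrogen member between M06-2X/def2-TZVP and ωB97M-V/def2-TZVP; taken as the hydrogen member's barrier less the trifluoromethyl member's, the gap is +0.3 kcal/mol at M06-2X/def2-TZVP and +1.1 kcal/mol at ωB97M-V/def2-TZVP, a move of 0.8 kcal/mol.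

Across 41 counted pairs of 41 reactions in this class, the same change of level moves a barrier by 3.0 kcal/mol in the median and a pair's gap by 0.7 kcal/mol, sizes without sign; eight of ten gaps move by 0.8 kcal/mol or less; 33 of the pairs have a gap that is called at M06-2X/def2-TZVP: at ωB97M-V/def2-TZVP the order is kept in 33 of these, turned round in none and too close to call in none; this pair is among those counted.

As for a further pair of this class, what the gap is at M06-2X/def2-TZVP serves as the estimate at ωB97M-V/def2-TZVP, and 0.8 kcal/mol is what eight of ten keep within; the barriers themselves move at least twice as far: 3.0 kcal/mol in the median against 0.7 kcal/mol; these numbers are on the change of level alone, not on how true either level is.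

This pair's own move of the gap, 0.8 kcal/mol, lies within the 0.8 kcal/mol of eight in ten; and an order that cannot be called at M06-2X/def2-TZVP is called at ωB97M-V/def2-TZVP: the lower barrier is the trifluoromethyl member's.

How often such an estimate holds was counted on some computed cases of the class; for further cases it may hold less often.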